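Which bonds have to be made and which undone in `Cl[C:8]([CH:6]=[CH2:1])=[CH2:2].CC[C:3](C)=[S:4]>>CC[C@@:3]1(C)[CH2:1][CH:6]=[C:8](Cl)[CH2:2][S:4]1`? From the drawing, C1-C3 and C2-S4 are the new bonds. C1-C3 joins a methylene end of the diene to the thiocarbonyl carbon, and C2-S4 joins the other methylene end to the sulfur. The remaining changes are changes of bond type: C3-S4 drops to a single bond, C1-C6 and C8-C2 each drop to a single bond, and C6-C8 rises to a double bond. The product is a six-membered ring that contains sulfur, with chlorine still on C8 and with ethyl and methyl on C3. As drawn, from left to right, this step is a hetero-Diels-Alder reaction of a diene with a thiocarbonyl compound.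

What has to be known before any barrier can be trusted as a number? First of all, where the structures came from. The saddle point and the minima on both sides were optimised at B3LYP-D3(BJ)/def2-SVP, and every other level below is a single point on those structures. At the saddle point the reacting atoms form a ring of six atoms, and the transition state is endo, with ethyl as the reference group.

Three questions stay open. How high is the saddle point? What energy separates the two sides? And how far do those answers differ from level to level? What follows is electronic energy at B3LYP-D3(BJ)/def2-SVP in the gas phase, with each barrier counted from the separated molecules, wherever nothing else is named. The saddle point carries an 8.1 kcal/mol barrier above the separated molecules, in electronic energy at B3LYP-D3(BJ)/def2-SVP in the gas phase. Between the two sides lies a -39.2 kcal/mol reaction energy between the separate, relaxed molecules of the two sides, in electronic energy at B3LYP-D3(BJ)/def2-SVP in the gas phase.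

A sceptic pauses here, since a barrier belongs to the level that produced it. The same questions now go to the other levels, one at a time. Next come two levels that share a basis set, then one that shares the basis set of the geometry's own level.

What does M06-2X/def2-TZVP say of the saddle point? The calculation gives a 13.6 kcal/mol barrier above the separated molecules, in electronic energy at M06-2X/def2-TZVP//B3LYP-D3(BJ)/def2-SVP in the gas phase. How large is the shift against the geometry's own level? From B3LYP-D3(BJ)/def2-SVP to M06-2X/def2-TZVP//B3LYP-D3(BJ)/def2-SVP the barrier, counted from the separated molecules, rises by 5.5 kcal/mol; both barriers are in electronic energy in the gas phase. And the two sides? Here they are separated by a -39.7 kcal/mol reaction energy between the separate, relaxed molecules of the two sides, in electronic energy at M06-2X/def2-TZVP//B3LYP-D3(BJ)/def2-SVP in the gas phase.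

Keep the basis set and take PBE0-D3(BJ)/def2-TZVP: what then? This single point yields a 9.3 kcal/mol barrier above the separated molecules, in electronic energy at PBE0-D3(BJ)/def2-TZVP//B3LYP-D3(BJ)/def2-SVP in the gas phase. From B3LYP-D3(BJ)/def2-SVP to PBE0-D3(BJ)/def2-TZVP//B3LYP-D3(BJ)/def2-SVP the barrier, counted from the separated molecules, rises by 1.2 kcal/mol; both barriers are in electronic energy in the gas phase. For the two sides it returns a -44.3 kcal/mol reaction energy between the separate, relaxed molecules of the two sides, in electronic energy at PBE0-D3(BJ)/def2-TZVP//B3LYP-D3(BJ)/def2-SVP in the gas phase.

One level remains, ωB97X-D/def2-SVP. Which barrier comes with it? Its single point assigns the step a 13.3 kcal/mol barrier above the separated molecules, in electronic energy at ωB97X-D/def2-SVP//B3LYP-D3(BJ)/def2-SVP in the gas phase. For the two sides it has a -44.6 kcal/mol reaction energy between the separate, relaxed molecules of the two sides, in electronic energy at ωB97X-D/def2-SVP//B3LYP-D3(BJ)/def2-SVP in the gas phase. From B3LYP-D3(BJ)/def2-SVP to ωB97X-D/def2-SVP//B3LYP-D3(BJ)/def2-SVP the barrier, counted from the separated molecules, rises by 5.2 kcal/mol; both barriers are in electronic energy in the gas phase.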